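How far along its path does the saddle point of this step lie, and where does that put it among steps of its kind?

Let us begin at the reactant end of the path, before any bond has started to change, and take the whole reaction as drawn: `CC(C)C[SiH2:2][C:6](C)=[O:7]>>CC(C)C[SiH2:2][O:7][C:6]C`. As drawn, from left to right, this step is a 1,2-shift of silicon from carbon to oxygen in an acylsilane.

Look at the left side on its own, `CC(C)C[SiH2:2][C:6](C)=[O:7]`. The silicon atom, Si2, has four neighbours: two hydrogens, the methylene end of an isobutyl group, and the carbonyl carbon C6. C6 has three neighbours: Si2, a methyl group and O7, to which it is joined by a double bond. O7 has no other partner at this end of the path. So the reacting atoms form a chain, with Si2 joined to C6 and C6 joined to O7, and Si2 and O7 share no bond.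

Now the right side, `CC(C)C[SiH2:2][O:7][C:6]C`. The order of the atoms has changed: O7 stands between Si2 and C6. Si2 keeps its two hydrogens and its isobutyl group, and its fourth neighbour is O7. C6 keeps its methyl group and its link to O7. As drawn, C6 has two neighbours, carries no hydrogen and bears no formal charge. A neutral carbon with two neighbours, both joined to it by single bonds, is a carbene, so the product is one.

Comparing the two sides gives the changes in bonding. Si2-O7 forms. Si2-C6 breaks. C6-O7 drops to a single bond.

The groups around these atoms stay as they are on both sides. Silicon bears its two hydrogens throughout, and its methylene carbon is joined to a carbon with two methyl groups, so the branch of the isobutyl group stands one carbon away from Si2. The carbon C6 bears its methyl group throughout, and that methyl group is the one substituent on C6 apart from the reacting atoms. Both ends of the path are neutral, and each side of the arrow holds one molecule made of the same atoms.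

Counted from the minimum at the reactant end of the path, the energies are electronic, at B3LYP-D3(BJ)/def2-SVP in the gas phase; how far a bond has come is measured by the share made of its change in Wiberg bond order from end to end of the path. The step has a barrier of 36.7 kcal/mol and a reaction energy of +32.9 kcal/mol. At the saddle point Si2-O7 measures 1.84 Å (bond order 0.45) and Si2-C6 measures 2.06 Å (bond order 0.46). The 50 steps of its class, computed alike, have a median of 56% for how far the two forming and breaking bonds have come at the saddle point, and eight of ten lie between 50% and 62%; here it is 56% on the mean: this step lies inside that span. Cut in two at their median reaction energy, +32.5 kcal/mol, these steps part so: the less uphill half has its saddle points at a median of 51%, the other half at 58%: in this class the bonds have come less far at the saddle points of the less uphill steps; this step is of the more uphill half. Its class beside two others computed alike, in the order of their median reaction energies; each gives that median and the median of how far the bonds have come at the saddle points: a 1,3-dipolar cycloaddition of a nitrile oxide to a thiocarbonyl group, 64 steps: -35.4 kcal/mol, 23%; a [2+2] cycloaddition of two ketenes to a cyclobutane-1,3-dione, 68 steps: -27.8 kcal/mol, 39%; this step's class, 50 steps: +32.5 kcal/mol, 56%. A next step of this step's class has 6 points to allow for around the class's median: eight of ten or more of its steps keep within that; less far the less uphill that next step is. On the same geometries the more reliable ωB97M-V/def2-TZVP gives this step a barrier of 29.6 kcal/mol and a reaction energy of +26.8 kcal/mol. At ωB97M-V/def2-TZVP the median reaction energy for this step's class would be about +26 kcal/mol in place of +32.5 kcal/mol. At ωB97M-V/def2-TZVP the median reaction energy for the 1,3-dipolar cycloaddition of a nitrile oxide to a thiocarbonyl group would be about -45 kcal/mol in place of -35.4 kcal/mol.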